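On seeing `[CH:9]#[N+:1][NH-:6].c1coc(C[C:3]#[CH:5])n1>>c1coc(C[c:3]2[cH:9][n:1][nH:6][cH:5]2)n1`, the forecaster thought of two new bonds closing a ring in one move. As drawn, from left to right, this step is a 1,3-dipolar cycloaddition of a nitrile imine to an alkyne. Partner A is `[CH:9]#[N+:1][NH-:6]`, which bears N1, N6 and C9, and partner B is `[CH:5]#[C:3]Cc1ncco1`, which bears C3 and C5. Two bonds must form, C9-C3 and N6-C5. The new ring of the product has five atoms. C3 carries the methylene group that links it to the oxazole ring, while C5 carries only hydrogen.

What has to be known about this step? Three things: where the saddle point sits on the path, how long the forming bonds are there, and how high it stands. The forecaster reasoned that the step would be strongly exothermic. An early transition state should come with that, and both new bonds should still be long.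

The lengths needed a closer look. The forecaster judged the carbon end of partner A to be the more nucleophilic and more polarizable terminus. It reasoned that this end would go to C3. N6 was thought to be less willing to commit its lone pair, and it should reach toward C5. The forecaster expected C9-C3 to be the shorter of the two forming bonds and N6-C5 the longer. It thought the saturated carbon on the alkyne would exert little electronic bias, so the difference between them should stay modest.

The height came last. The forecaster reasoned that nothing would dampen the reactivity of partner A. Bending both partners should cost some energy, and good overlap between two small pi systems should keep that cost small. The barrier above the weakly bound complex should be low.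

Now the calculation. Is there a true saddle point at all? The optimised structure has a single imaginary frequency of 410i cm-1. How long is the carbon-carbon contact there? The geometry shows C9-C3 measuring 2.32 Å at the transition state. The forecast of 2.22 Å for C9-C3 turned out 0.10 Å too short, which counts as a hit. The other new bond stands at N6-C5 measuring 2.42 Å. The forecast of 2.40 Å for N6-C5 turned out 0.02 Å too short, which counts as a hit. How much distance remains to be closed? The product has C9-C3 measuring 1.42 Å at the product end of the path and N6-C5 measuring 1.36 Å.

Distance alone leaves open how much bonding exists at the saddle point. Charges are IAO charges and bond orders are Wiberg bond orders in the IAO basis, at B3LYP-D3(BJ)/def2-SVP. On that scale the structure has C9-C3 with a bond order of 0.23 at the transition state and N6-C5 with a bond order of 0.21. The two triple bonds of the partners appear as C9-N1 with a bond order of 2.15 and C3-C5 with a bond order of 2.64. What do the new bonds amount to as a share of their final strength? C9-C3 has covered 18% of the way to its product bond order, and N6-C5 has covered 16% of the way to its product bond order. The two forming bonds have made 17% of their change in bond order on average. As for the place of the saddle point on the path, the blind forecast that the transition state would be early holds: this is an early transition state.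

Do the two new bonds keep pace? C9-C3 and N6-C5 are about equally far along at the transition state. The motion across the saddle point has its own say: of the stretching of the two forming bonds in the imaginary mode, C9-C3 makes up 67%. Along the path the bonds change in one stage. Does charge cross between the partners? Partner A has given up 0.05 e of charge at the transition state, and partner B has taken up 0.05 e of charge at the transition state.

The energies remain. The setting, unless another is named: electronic energy, ωB97M-V/def2-TZVP//B3LYP-D3(BJ)/def2-SVP, the gas phase, with a barrier measured from the complex of the two partners. Between the two ends of the path lies a reaction energy of -104.6 kcal/mol at ωB97M-V/def2-TZVP//B3LYP-D3(BJ)/def2-SVP in the gas phase, in electronic energy, between the minima at the two ends of the path. What do the frontier orbitals say about the pairing of the partners? The gap from the HOMO of partner A to the LUMO of partner B at B3LYP-D3(BJ)/def2-SVP, 6.3 eV, and the gap from the HOMO of partner B to the LUMO of partner A at B3LYP-D3(BJ)/def2-SVP, 6.2 eV, are about the same. What does it cost to bend the partners into shape? The electronic distortion energy of partner A at B3LYP-D3(BJ)/def2-SVP in the gas phase, 10.8 kcal/mol, is larger than that of partner B, 6.5 kcal/mol. Their attraction enters as well: the 10.8 kcal/mol of electronic energy to distort partner A, the 6.5 kcal/mol of electronic energy to distort partner B and the electronic interaction energy of -12.2 kcal/mol between them add up to the barrier of 5.1 kcal/mol in electronic energy above the separated molecules at B3LYP-D3(BJ)/def2-SVP in the gas phase. And the height above the complex, the quantity the forecaster named? The calculation arrives at a 15.0 kcal/mol barrier at ωB97M-V/def2-TZVP//B3LYP-D3(BJ)/def2-SVP in the gas phase, in electronic energy, above the complex of the two partners. The blind forecast of 10.0 kcal/mol for the barrier in electronic energy above the complex of the two partners at ωB97M-V/def2-TZVP//B3LYP-D3(BJ)/def2-SVP in the gas phase turned out 5.0 kcal/mol too low.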